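`O[c:2]1[nH][n:7][cH:3][cH:4]1`

In the reactant, a five-membered ring of three carbon and two nitrogen atoms, the hydroxyl group sits on C2, and the ring nitrogen that carries hydrogen stands between C2 and N7: `O[c:2]1[nH][n:7][cH:3][cH:4]1>>O[C@:2]12N[N:7]1[CH:3]=[CH:4]2`. A class here gathers steps in which the same bonds change; in this step a carbon-nitrogen bond forms, an aromatic carbon-carbon bond becomes a double bond, an aromatic carbon-carbon bond becomes a single bond, two aromatic carbon-nitrogen bonds become single bonds and an aromatic nitrogen-nitrogen bond becomes a single bond; its fellow members are steps that start from one molecule, from two public data sets, recomputed here. The sorting looks at the changing bonds and at which of them share an atom, at nothing beyond in the molecule; the members hold up to 10 non-hydrogen atoms. N7 carries no hydrogen and is bonded to that same nitrogen and to C3. C3 and C4 each bear one hydrogen and connect N7 to C2 along the other side of the ring. The step starts from one molecule and ends in an isomer of it. C2-N7 forms across the ring, C2-C4 drops to a single bond, C3-N7 drops to a single bond and C4-C3 rises to a double bond. The product has two new rings fused at C2-N7: a three-membered ring closed through the nitrogen bearing hydrogen, and a four-membered ring closed through C3 and C4. C2 now bears the hydroxyl group and three ring bonds and is drawn as a stereocentre, N7 bears three ring bonds, and C3 and C4 each bear one hydrogen at the new double bond. Both barriers are electronic energies in the gas phase, counted from the minimum at the reactant end of the path, on geometries from B3LYP-D3(BJ)/def2-SVP. At B3LYP-D3(BJ)/def2-SVP this step's barrier is 97.0 kcal/mol, at ωB97M-V/def2-TZVP 91.6 kcal/mol: a move by -5.4 kcal/mol. Of its class 55 steps are computed alike: for them that move has a median of -5.1 kcal/mol, and eight of ten lie between -5.6 kcal/mol and -4.1 kcal/mol: this step lies inside that span. For a next step computed alike expect the barrier at ωB97M-V/def2-TZVP within 1.0 kcal/mol of its barrier at B3LYP-D3(BJ)/def2-SVP plus the class's median: eight of ten or more of the counted steps lay inside. This step's own barriers, 97.0 kcal/mol at B3LYP-D3(BJ)/def2-SVP and 91.6 kcal/mol at ωB97M-V/def2-TZVP, differ by 5.4 kcal/mol; the class's median added gives a sum of 91.9 kcal/mol, 0.3 kcal/mol away: within the allowance. This step is itself among the 55 steps counted.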